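`c1ccc([C:4]2=[CH:8]C[CH:1]=[CH:5]2)cc1.[CH2:6]=[O:9]`

Two bonds have to be made: C1-C6 forms and C8-O9 forms. The partners are `c1ccc([C:4]2=[CH:8]C[CH:1]=[CH:5]2)cc1` and `[CH2:6]=[O:9]`, and the outcome is `c1ccc([C:4]2=[CH:5][C@H:1]3C[C@@H:8]2[O:9][CH2:6]3)cc1`. In the drawn structures C1-C5 drops to a single bond, C4-C8 drops to a single bond, and C6-O9 drops to a single bond, while C5-C4 rises to a double bond. No bond is broken outright.

How high is the saddle point of this step, and what does the number depend on besides the saddle point itself? A convention has to be fixed before any answer: barriers are counted from the separated molecules; unless something else is named they are given in electronic energy, in the gas phase, at ωB97M-V/def2-TZVP//B3LYP-D3(BJ)/def2-SVP.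

What does that convention yield? The calculation finds a barrier of 16.3 kcal/mol in electronic energy above the separated molecules at ωB97M-V/def2-TZVP//B3LYP-D3(BJ)/def2-SVP in the gas phase.

What does the vibrational ground level do to it? With that term included the result is a barrier of 19.2 kcal/mol in electronic energy with zero-point energy above the separated molecules at ωB97M-V/def2-TZVP//B3LYP-D3(BJ)/def2-SVP in the gas phase.

What comes next on the ladder? The enthalpy of activation is the difference in heat content between the saddle point and the starting point, thermal terms of motion included. For this step it comes out as a barrier of 17.9 kcal/mol in enthalpy above the separated molecules at ωB97M-V/def2-TZVP//B3LYP-D3(BJ)/def2-SVP in the gas phase.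

What happens on passing to free energy? The harmonic treatment leads to a barrier of 30.9 kcal/mol in free energy (harmonic, 1 atm) above the separated molecules at ωB97M-V/def2-TZVP//B3LYP-D3(BJ)/def2-SVP in the gas phase.

Does the handling of the softest vibrations matter? Treated after Grimme, they leave a barrier of 31.1 kcal/mol in free energy (low modes after Grimme, 1 atm) above the separated molecules at ωB97M-V/def2-TZVP//B3LYP-D3(BJ)/def2-SVP in the gas phase.

And the standard state? With the other standard state the same treatment yields a barrier of 29.2 kcal/mol in free energy (low modes after Grimme, 1 M) above the separated molecules at ωB97M-V/def2-TZVP//B3LYP-D3(BJ)/def2-SVP in the gas phase.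

All of these were counted from two molecules apart. From where else can the count start? The two partners form a complex on the way to the saddle point, and that complex is a starting point of its own. Counted from it, the computed value is a barrier of 20.9 kcal/mol in electronic energy above the complex of the two partners at ωB97M-V/def2-TZVP//B3LYP-D3(BJ)/def2-SVP in the gas phase.

How does the free energy look from that same zero? There the calculation has a barrier of 24.9 kcal/mol in free energy (low modes after Grimme, 1 M) above the complex of the two partners at ωB97M-V/def2-TZVP//B3LYP-D3(BJ)/def2-SVP in the gas phase.

How far apart do the two zeros lie at the level of the geometries? Counted from the complex of the two partners the barrier in electronic energy at B3LYP-D3(BJ)/def2-SVP in the gas phase is 5.9 kcal/mol higher than counted from the separated molecules. Keep basis-set superposition in mind: with a double-zeta basis, partners that sit close use each other's basis functions, so the complex and the saddle point both come out a few kcal/mol too low relative to the separated molecules.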